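A: On seeing `FC(F)(F)[C:3](=[CH2:2])/[C:1](C(F)(F)F)=[CH:4]\[CH3:5]>>FC(F)(F)/[C:3]([CH3:2])=[C:1](\C(F)(F)F)[CH:4]=[CH2:5]` the forecaster thought of a hydrogen migrating across a conjugated diene.

B: Which atoms does the drawing commit to?

A: The methyl carbon C5 gives up H5 and the methylene end C2 takes it. So H5-C5 breaks and H5-C2 forms. C3-C2 and C4-C1 each drop to a single bond, while C5-C4 and C1-C3 each rise to a double bond.

B: Does that have a name?

A: The step drawn here, read from left to right, is a [1,5]-sigmatropic hydrogen shift.

B: And the substituents?

A: There are two trifluoromethyl groups, one on C1 and one on C3. C5 and C2 carry neither of them.

B: What did the forecaster make of them?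

A: The forecaster reasoned that they would pull electron density out of the pi system and stiffen it slightly. It expected them to stay out of the bond making and breaking itself. The forecaster thought the cyclic transition state would be a little harder to reach with them in place.

B: And the barrier as a whole?

A: The forecaster judged this kind of shift to be intrinsically demanding. It reasoned that the electron-poor diene would nudge the barrier upward from there.

B: What should the transition state look like?

A: The hydrogen should stand roughly midway between C5 and C2. Both partial bonds should be stretched beyond a normal carbon-hydrogen bond. The forecaster expected the bond to C2 to be marginally longer than the bond to C5. The forecaster concluded that the transition state would be central.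

B: Then the calculation. Where do we count from?

A: Unless something else is named, an energy here is an electronic energy at ωB97M-V/def2-TZVP on geometries from B3LYP-D3(BJ)/def2-SVP in the gas phase and a barrier is counted from the reactant at its lowest located minimum.

B: How do the two ends of the step compare?

A: The step carries a reaction energy of 8.9 kcal/mol between the reactant and the product, each at its lowest located minimum, in electronic energy at ωB97M-V/def2-TZVP//B3LYP-D3(BJ)/def2-SVP in the gas phase.

B: And the climb itself?

A: The calculation arrives at a barrier that comes to 42.4 kcal/mol above the reactant at its lowest located minimum, in electronic energy at ωB97M-V/def2-TZVP//B3LYP-D3(BJ)/def2-SVP in the gas phase. The blind forecast of 37.5 kcal/mol for the barrier in electronic energy above the reactant at its lowest located minimum at ωB97M-V/def2-TZVP//B3LYP-D3(BJ)/def2-SVP in the gas phase was 4.9 kcal/mol too low.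

B: Is the structure at the top a genuine saddle point?

A: The optimised structure has a single imaginary frequency of 1583i cm-1. Of the stretching of the two forming and breaking bonds in the imaginary mode, H5-C2 makes up 51%.

B: Now the lengths around H5, beginning with the ends of the path.

A: The two ends carry H5-C5 at 1.10 Å at the reactant end of the path and H5-C2 at 1.09 Å at the product end of the path.

B: And at the top?

A: The geometry has H5-C2 at 1.40 Å at the transition state. The forecast of 1.47 Å for H5-C2 was 0.07 Å too long, which counts as a hit.

B: The other bond to H5?

A: Next comes H5-C5 at 1.43 Å. The forecast of 1.43 Å for H5-C5 was exactly right, which counts as a hit. H5-C2 at the transition state, 1.40 Å, and H5-C5, 1.43 Å, are about the same.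

B: What about the charges along the way?

A: Charges are IAO charges and bond orders are Wiberg bond orders in the IAO basis, at B3LYP-D3(BJ)/def2-SVP. The moving atom shows 0.14 e on H5 at the reactant end of the path and 0.15 e on H5 at the transition state. The methyl carbon shows -0.39 e on C5 at the reactant end of the path and -0.33 e on C5 at the transition state. The methylene end shows -0.24 e on C2 at the reactant end of the path and -0.33 e on C2 at the transition state.

B: Now the carbon framework.

A: The structure has C5-C4 with a bond order of 1.39 and C1-C3 with a bond order of 1.38. Beside them stand C4-C1 with a bond order of 1.44 and C3-C2 with a bond order of 1.36.

B: And the two bonds to the hydrogen?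

A: Their orders are H5-C2 with a bond order of 0.47 and H5-C5 with a bond order of 0.45. H5-C2 has made 50% of its change in bond order, and H5-C5 has made 53% of its change in bond order.

B: How do the changes run as a whole?

A: Along the path the bonds change in one stage. The calculation assigns a synchronicity of 0.97 at the transition state. On average the two forming and breaking bonds stand at 51% of their change in bond order at the transition state. The blind forecast that the transition state would be central holds: the transition state is central.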